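Look at the drawing: `[CH:8]#[N+:9][CH2-:1].C1CC1[CH:5]=[CH2:7]>>C1CC1[C@@H:5]1[CH2:1][N:9]=[CH:8][CH2:7]1`. The three-atom partner `[CH:8]#[N+:9][CH2-:1]` has C1 at one end and C8 at the other, and the alkene `[CH2:7]=[CH:5]C1CC1` offers C5 and C7. C1-C5 forms and C8-C7 forms. The product `C1=NC[C@@H](C2CC2)C1` has a five-membered ring.

What differs between the two members? You see the cyclopropyl ring on C5 here, and the other member carries a cyanomethyl group at that same atom: `[CH2:7]=[CH:5]CC#N`. Either group sits directly on a reacting atom, with C5 taking on the new bond to C1.

What would you forecast from the structures alone? The forecaster pictured the three-atom partner as an electron-rich dipole. It reasoned that an alkene should react better when its group pulls electron density out of the double bond. It expected the cyanomethyl group to do this through one saturated carbon. It expected the cyclopropyl group to donate into the double bond and make the alkene a poorer partner. It also expected the branching beside C5 to hinder the bond forming there. The forecaster concluded that the cyanomethyl member would have the lower barrier and guessed the size of the gap as well.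

What follows is electronic energy at ωB97M-V/def2-TZVP on geometries from B3LYP-D3(BJ)/def2-SVP in the gas phase, with each barrier counted from the separated molecules, wherever nothing else is named. On the order of the two members, the blind forecast that the cyanomethyl member would have the lower barrier holds: the barrier in electronic energy above the separated molecules at ωB97M-V/def2-TZVP//B3LYP-D3(BJ)/def2-SVP in the gas phase for the cyclopropyl member, 8.8 kcal/mol, is higher than that for the cyanomethyl member, 5.9 kcal/mol. The blind forecast of 2.0 kcal/mol for the gap by which the cyanomethyl member would lie below the other, both barriers taken in electronic energy above the separated molecules at ωB97M-V/def2-TZVP//B3LYP-D3(BJ)/def2-SVP in the gas phase, came out 0.9 kcal/mol too small, which counts as a hit. With the cyclopropyl ring on C5 in place of the cyanomethyl group, the barrier in electronic energy above the separated molecules at ωB97M-V/def2-TZVP//B3LYP-D3(BJ)/def2-SVP in the gas phase of the cyclopropyl member lies 2.9 kcal/mol above that of the cyanomethyl member.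

Now, what do the two transition states look like? The charges are IAO charges and the bond orders are of Wiberg's kind, in the IAO basis, at B3LYP-D3(BJ)/def2-SVP. The group stands on C5, which brings you to C1-C5, and the other forming bond is C8-C7. C8-C7 and C1-C5 are about equally far along at the transition state of the cyclopropyl member, and at the transition state of the cyanomethyl member, C8-C7 and C1-C5 are about equally far along. The transition state is early in both members. Going through the remaining measures, the two members are about the same in the mean share of their change in bond order that the two forming bonds have made, the charge on C1, the charge on C7, the charge on C5 and the synchronicity, all at the transition state.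

And C8, the remaining reacting carbon? There you read -0.11 e on C8 at the transition state of the cyclopropyl member beside -0.09 e on C8 at the transition state of the cyanomethyl member.

Where does the step end? The reaction energy in electronic energy between the separate, relaxed molecules of the two sides at ωB97M-V/def2-TZVP//B3LYP-D3(BJ)/def2-SVP in the gas phase for the cyanomethyl member, -76.9 kcal/mol, is lower than that for the cyclopropyl member, -75.7 kcal/mol.

How far does the effect hang on the method? The barrier in electronic energy above the separated molecules at B3LYP-D3(BJ)/def2-SVP in the gas phase for the cyclopropyl member, 6.2 kcal/mol, is higher than that for the cyanomethyl member, 3.2 kcal/mol.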